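`Oc1ccc([C@H:9]2[CH:1]=[CH:2][CH2:6]2)cc1>>Oc1ccc(/[CH:9]=[CH:1]/[CH:2]=[CH2:6])cc1`

`Fc1c(F)c(F)c([C@@H:9]2[CH:1]=[CH:2][CH2:6]2)c(F)c1F>>Fc1c(F)c(F)c(/[CH:9]=[CH:1]/[CH:2]=[CH2:6])c(F)c1F`

The two reactions drawn here belong to one class: read from left to right, each is an electrocyclic ring opening of a cyclobutene.

The single change between the two drawings is the aryl group on C9. The 4-hydroxyphenyl member has a benzene ring with a hydroxyl group para to the ring carbon bonded to C9. The pentafluorophenyl member has a benzene ring with fluorine on all five of the other ring carbons. So the varied group as a whole sits directly on a reacting atom, while its hydroxyl group or its fluorines stand out on the aryl ring.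

Everything else is shared by the two members. Each reactant is a cyclobutene, a four-membered carbon ring with one substituted carbon. Going round the ring: C9 is bonded to C1, C1 is double-bonded to C2, C2 is bonded to C6, and C6 closes back onto C9. C9 is a stereocentre carrying the aryl group and one hydrogen, C1 and C2 carry one hydrogen each, and C6 is a methylene.

Bond changes, same labels for both: C9-C6 breaks, and it is the one bond that breaks. No new bond forms between unconnected atoms. C1-C2 drops to a single bond. C9-C1 rises to a double bond, and C2-C6 rises to a double bond.

The products are open-chain aryl butadienes. The chain runs C9, C1, C2, C6, with C6 as the terminal methylene, and the aryl group and C2 are drawn trans across C9-C1.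

Two barriers that lie 1.0 kcal/mol or less apart count as too close to call; all barriers here come from one level, B3LYP-D3(BJ)/def2-SVP, in the gas phase; for either member a barrier is the height above the reactant at its lowest located minimum; each structure is optimised at B3LYP-D3(BJ)/def2-SVP, and the harmonic frequencies are computed on it at the same level; to get the zero-point-corrected energy, the harmonic vibrations' zero-point energy is added to the electronic energy.

For the 4-hydroxyphenyl member the barrier in electronic energy is 26.5 kcal/mol, for the pentafluorophenyl member it is 28.2 kcal/mol; the gap is 1.7 kcal/mol, and the lower barrier is the 4-hydroxyphenyl member's.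

The barriers in the zero-point-corrected energy are 24.9 kcal/mol for the 4-hydroxyphenyl member and 26.5 kcal/mol for the pentafluorophenyl member: the 4-hydroxyphenyl member has the lower barrier, by 1.6 kcal/mol.

The change from electronic energy to the zero-point-corrected energy moves the 4-hydroxyphenyl member's barrier by -1.6 kcal/mol and the pentafluorophenyl member's by -1.7 kcal/mol; the pentafluorophenyl member's barrier less the 4-hydroxyphenyl member's makes a gap of +1.7 kcal/mol before the change and of +1.6 kcal/mol after, a move of 0.1 kcal/mol.

Over 177 counted pairs, made of 120 reactions of this class, by size, the median move is 1.8 kcal/mol for a barrier and 0.1 kcal/mol for a gap, and eight gaps of ten move by 0.3 kcal/mol or less; 110 of the pairs have a gap that is called in electronic energy: in the zero-point-corrected energy the order is kept in 109 of these, turned round in none and too close to call in 1; the count takes in this pair too.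

As for a further pair of this class, the gap in electronic energy stands for the gap in the zero-point-corrected energy, give or take 0.3 kcal/mol in eight cases of ten; against a gap's 0.1 kcal/mol, a barrier's own median move is 1.8 kcal/mol: twice as much or more; what is counted is what the change of the kind of energy does to a pair's gap, not the error of the harmonic treatment.

For this pair the gap's move is 0.1 kcal/mol: within the 0.3 kcal/mol that covers eight cases of ten; the pair's order holds: the 4-hydroxyphenyl member has the lower barrier in electronic energy and in the zero-point-corrected energy.

How often such an estimate holds was counted on some computed cases of the class; for further cases it may hold less often.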